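How high is the barrier of the step below at each of four levels of theory, and what does each level do to it?

The step is `C/[CH:1]=[CH:9]/[CH:8]=[CH:3]/Cl.Fc1ccc(C[CH:7]=[O:2])cc1>>C[C@@H:1]1[CH:9]=[CH:8][C@H:3](Cl)[C@H:7](Cc2ccc(F)cc2)[O:2]1`. In the diene, C1 carries a methyl group and C3 carries the chlorine, and C9 and C8 stand between these two ends. In the aldehyde, C7 is the carbonyl carbon, O2 is its oxygen, and a methylene group links C7 to a fluorophenyl ring.

The end C3 meets C7, and the end C1 meets O2, so C3-C7 and C1-O2 are the two new bonds. C7-O2 drops to a single bond, C3-C8 and C9-C1 drop to single bonds, and C8-C9 rises to a double bond. C1, C9, C8, C3, C7 and O2 make up a six-membered ring in the product, with the methyl group on C1, the chlorine on C3 and the fluorophenylmethyl group on C7. The step drawn here, read from left to right, is a hetero-Diels-Alder reaction of a diene with a heterodienophile.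

At the saddle point the reacting atoms form a ring of six atoms, and its shape is endo. This saddle point and the minima on both sides were optimised at B3LYP-D3(BJ)/def2-SVP, and each further level is a single point on those geometries. What does each further level do to the barrier, and what height results? For the energies, unless something else is named, barriers are counted from the separated molecules and given in electronic energy, in the gas phase, at B3LYP-D3(BJ)/def2-SVP.

Begin with the level that changes the basis set alone: with B3LYP-D3(BJ)/def2-SVP as the reference, B3LYP-D3(BJ)/def2-TZVP//B3LYP-D3(BJ)/def2-SVP gives a barrier, counted from the separated molecules, that is 5.9 kcal/mol higher, in electronic energy in the gas phase. Now keep that basis set and change the functional: with B3LYP-D3(BJ)/def2-SVP as the reference, ωB97M-V/def2-TZVP//B3LYP-D3(BJ)/def2-SVP gives a barrier, counted from the separated molecules, that is 7.0 kcal/mol higher, in electronic energy in the gas phase. The last level brings another functional and another basis set: with B3LYP-D3(BJ)/def2-SVP as the reference, ωB97X-D/6-311+G(d,p)//B3LYP-D3(BJ)/def2-SVP gives a barrier, counted from the separated molecules, that is 6.7 kcal/mol higher, in electronic energy in the gas phase.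

Now the heights themselves, in the same order of levels. With the saddle point and the minima on both sides kept as optimised at B3LYP-D3(BJ)/def2-SVP, the barrier in electronic energy above the separated molecules in the gas phase comes to 12.8 kcal/mol at B3LYP-D3(BJ)/def2-SVP, 18.7 kcal/mol at B3LYP-D3(BJ)/def2-TZVP, 19.8 kcal/mol at ωB97M-V/def2-TZVP and 19.5 kcal/mol at ωB97X-D/6-311+G(d,p).

What about the reaction energy at these levels? The geometry's own level comes first, with a reaction energy of -29.7 kcal/mol at B3LYP-D3(BJ)/def2-SVP in the gas phase, in electronic energy, between the separate, relaxed molecules of the two sides. Next stands a reaction energy of -21.9 kcal/mol at B3LYP-D3(BJ)/def2-TZVP//B3LYP-D3(BJ)/def2-SVP in the gas phase, in electronic energy, between the separate, relaxed molecules of the two sides. Then comes a reaction energy of -30.4 kcal/mol at ωB97M-V/def2-TZVP//B3LYP-D3(BJ)/def2-SVP in the gas phase, in electronic energy, between the separate, relaxed molecules of the two sides. The last of the four is a reaction energy of -29.5 kcal/mol at ωB97X-D/6-311+G(d,p)//B3LYP-D3(BJ)/def2-SVP in the gas phase, in electronic energy, between the separate, relaxed molecules of the two sides.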